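`C/[N+:9]([O-:2])=[CH:4]/C#N.FC(F)(F)[C:6]#[CH:8]>>C[N:9]1[O:2][C:6](C(F)(F)F)=[CH:8][C@@H:4]1C#N`

`C/[N+:9]([O-:2])=[CH:4]/C1CC1.FC(F)(F)[C:6]#[CH:8]>>C[N:9]1[O:2][C:6](C(F)(F)F)=[CH:8][C@H:4]1C1CC1`

Each of the two reactions drawn here, read from left to right, is a 1,3-dipolar cycloaddition of a nitrone to an alkyne.

The single change between the two structures lies on C4 of the nitrone: the cyano member carries a cyano group there, the cyclopropyl member a cyclopropyl ring. This group is bonded directly to an atom that gains a bond in the reaction, and it stays on that atom throughout. Everything else is common to both members. In each nitrone, C4 bears one hydrogen and is double-bonded to N9; N9 carries a methyl group and the formal positive charge, and its oxygen, O2, the formal negative charge. The alkyne partner is the same molecule in both, a terminal alkyne with a hydrogen on C8 and a trifluoromethyl group on C6. Two bonds form in each reaction: C4-C8 and O2-C6. No bond breaks as drawn. C4-N9 drops to a single bond, and the triple bond C8-C6 becomes a double bond. Each product is an uncharged five-membered ring, running through N9, O2, C6, C8 and C4, with the methyl group on N9, the trifluoromethyl group on C6, and a hydrogen and the varied group on C4.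

No lower barrier is named where the two lie within 1.0 kcal/mol; both kinds of energy are computed on one set of geometries, optimised at B3LYP-D3(BJ)/def2-SVP, with the harmonic frequencies from there; the two barriers have the same kind of zero: the separated molecules; all barriers here come from one level, B3LYP-D3(BJ)/def2-SVP, in the gas phase; a zero-point-corrected energy holds the electronic energy and the zero-point energy of the harmonic vibrations.

The barriers in electronic energy are 8.1 kcal/mol for the cyano member and 4.2 kcal/mol for the cyclopropyl member, a gap of 3.9 kcal/mol with the cyclopropyl member as the lower.

In the zero-point-corrected energy, the cyano member has a barrier of 8.9 kcal/mol and the cyclopropyl member one of 5.1 kcal/mol; the cyclopropyl member's is the lower by 3.8 kcal/mol.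

The barriers move by +0.8 kcal/mol for the cyano member and by +0.9 kcal/mol for the cyclopropyl member between electronic energy and the zero-point-corrected energy: the gap (the cyclopropyl member's barrier less the cyano member's) goes from -3.9 kcal/mol to -3.8 kcal/mol and so moves by 0.1 kcal/mol.

Among 266 counted pairs that 274 reactions of the class form, by size, the median move is 1.2 kcal/mol for a barrier and 0.1 kcal/mol for a gap, and eight gaps of ten move by 0.3 kcal/mol or less; among the 183 pairs with a called gap in electronic energy the order is the same in the zero-point-corrected energy for 178, the other way round for none and too close to call for 5; this pair is among those counted.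

With a further pair of the class in view, the gap in the zero-point-corrected energy is estimated as the gap in electronic energy, plus or minus 0.3 kcal/mol in eight cases of ten; against a gap's 0.1 kcal/mol, a barrier's own median move is 1.2 kcal/mol: twice as much or more; how true the harmonic treatment is lies outside these numbers.

Worked on this pair: a move of 0.1 kcal/mol, within the allowance of 0.3 kcal/mol; the cyclopropyl member has the lower barrier in electronic energy and in the zero-point-corrected energy alike: the order holds.

How often such an estimate holds was counted on some computed cases of the class; for further cases it may hold less often.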